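What can be read off the drawing before any number is asked for? The reactant `C[C@H:4](O)[CH:5](O)[OH:1]` has C4 bonded to C5. C4 carries a methyl group, a hydroxyl group and one hydrogen. C5 carries two hydroxyl groups, and one of them is O1 with its hydrogen H1. The products are `O[CH:5]=[O:1]` and `C[CH2:4]O`. Setting the two sides next to each other, C4-H1 forms, O1-H1 breaks and C5-C4 breaks, while C5-O1 rises to a double bond. The reacting atoms form a ring of four atoms at the transition state.

What would a reader guess from that alone? The forecaster reasoned that a ring this small would be costly to close. It thought that the saturated carbon has no lone pair to receive the hydrogen, so the carbon-carbon bond should have to stretch before C4 could accept it. The barrier was therefore expected to be high for this kind of transfer. The forecaster argued that the second hydroxyl group on C5 would stabilise the developing carbonyl group, and that this should bring the barrier below the usual range. The forecaster assumed that the two sides would lie close in energy, which should help as well. For the geometry, it reasoned that the hydrogen would sit closer to oxygen than to carbon, with both bonds expected to be stretched. Set against ordinary bond lengths, the oxygen-hydrogen bond should then have given up more of its order than the carbon-hydrogen bond would have won.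

The RGD1 data set reports no path followed from this saddle point at a DFT level; it assigned the saddle point to this reaction with a trained classifier. The saddle point and the energies are the set's: electronic energies at B3LYP-D3/TZVP in the gas phase, each side as the set optimised it, each molecule on its own. Ours, at B3LYP-D3(BJ)/def2-SVP on the set's geometries, are the bond orders (Wiberg, IAO basis) and the IAO charges.

Where does the hydrogen sit in the four-membered ring? The optimised saddle point has 1.46 Å for C4-H1 and 1.28 Å for O1-H1 and 2.06 Å for C5-C4 at the transition state. For the new bond to carbon, the forecast of 1.45 Å for C4-H1 came out 0.01 Å too short, which counts as a hit. The forecast of 1.22 Å for O1-H1 came out 0.06 Å too short, which counts as a hit.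

Distances are one thing; how far has each bond changed in bond order? On the carbon-carbon bond, C5-C4 has made 57% of its change in bond order, and C5-C4 is further along than C4-H1 at the transition state. Now the two bonds to hydrogen: the blind forecast that O1-H1 would be further along than C4-H1 at the transition state holds: at the transition state, C4-H1 is less advanced than O1-H1; by the shares of their change, 64% for O1-H1 and 27% for C4-H1. How evenly do the three share the change? The calculation finds a synchronicity of 0.77 at the transition state, and the three forming and breaking bonds have made 49% of their change in bond order on average at the transition state. This is a central transition state.

How high is the climb? The energies put a barrier above the reactant that comes to 80.2 kcal/mol. As to that height, the blind forecast of 68.0 kcal/mol for the barrier came out 12.2 kcal/mol too low. How do the two sides compare? The step has a reaction energy that comes to 4.8 kcal/mol. For the way back there is a reverse barrier of 75.3 kcal/mol above the separate products.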